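Here is the step, as drawn: `COc1ccc(/[CH:3]=[CH:9]\[CH2:8][N:7]=[N+:5]=[N-:6])cc1>>COc1ccc([C@@H:3]([CH:9]=[CH2:8])[N:6]=[N+:5]=[N-:7])cc1`. Look at the groups around the reacting atoms. C3 carries one hydrogen and a benzene ring with a methoxy group in the para position, and it is doubly bonded to C9. C8 is a methylene group lying between C9 and the azide. N7 is the azide nitrogen bonded to C8, N5 is the central nitrogen with the positive formal charge, and N6 is the terminal nitrogen with the negative one. The aryl ring and C8 stand cis across the C9-C3 double bond. The step drawn here, read from left to right, is a [3,3]-sigmatropic shift of an allylic azide (Winstein rearrangement). Which bonds change? N6-C3 forms, and N7-C8 breaks. C8-C9 rises to a double bond, and C9-C3 drops to a single bond. What is new in the product? C3 is now a stereocentre bearing the azide through N6, and C9 and C8 make up a vinyl group on it. N7 is now the terminal nitrogen, with the negative formal charge. The geometries come from B3LYP-D3(BJ)/def2-SVP; the barriers, electronic energies in the gas phase, count from the reactant at its lowest located minimum. From B3LYP-D3(BJ)/def2-SVP to ωB97M-V/def2-TZVP this step's barrier goes from 26.0 kcal/mol to 28.2 kcal/mol: by +2.2 kcal/mol. Computed alike, 141 steps of its class show a median move of +2.3 kcal/mol; between +1.5 kcal/mol and +3.1 kcal/mol fall eight of ten moves: this step lies inside that span. What carries over to a next step computed alike is the barrier at B3LYP-D3(BJ)/def2-SVP plus the class's median, with an allowance of 0.8 kcal/mol, as an estimate of the barrier at ωB97M-V/def2-TZVP: it held in eight of ten or more of these steps. With no median added, this step's two barriers, 26.0 kcal/mol and 28.2 kcal/mol, are 2.2 kcal/mol apart; the sum with the median is 28.3 kcal/mol, 0.1 kcal/mol the distance left: within the allowance. The 141 steps counted include this step.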